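`C[C:7](C)=[S+:4][O-:8].COC[C:5](C(=O)OC)=[CH2:3]`

I start with the ring of five atoms in which the bonds change: C7, S4 and O8 from one partner, C3 and C5 from the other. Here is the reaction as drawn: `C[C:7](C)=[S+:4][O-:8].COC[C:5](C(=O)OC)=[CH2:3]>>COC[C@@:5]1(C(=O)OC)[C:7](C)(C)[S:4][O:8][CH2:3]1`. The step drawn here, read from left to right, is a 1,3-dipolar cycloaddition of a sulfine (a thiocarbonyl oxide) to an alkene.

Let me read the two partners. In `C[C:7](C)=[S+:4][O-:8]`, C7 carries two methyl groups and a double bond to S4. S4 bears the formal positive charge. O8 is bonded to S4 and bears the formal negative charge. In `[CH2:3]=[C:5](COC)C(=O)OC`, C5 carries the methoxycarbonyl group and a methoxymethyl group, and a double bond joins it to C3. C3 is a plain methylene end.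

Now the drawn changes. C7 must bond to C5. O8 must bond to C3. Two bonds form, then: C7-C5 and O8-C3. C7-S4 drops to a single bond. C5-C3 drops to a single bond. In the drawn product `COC[C@:5]1(C(=O)OC)[CH2:3][O:8][S:4][C:7]1(C)C`, the ring runs C5, C7, S4, O8, C3 and back to C5. C5 now holds four carbon neighbours, and C7 keeps its two methyl groups. The formal charges on S4 and O8 are gone.

Two things are open: where the transition state lies and how high the barrier stands. I fix my terms first. Unless something else is named, an energy here is an electronic energy at B3LYP-D3(BJ)/def2-SVP in the gas phase, and a barrier is counted from the complex of the two partners. By bond order is meant the Wiberg bond order in the IAO basis, by charge the IAO charge.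

Now I walk the path from the reactant end, watching C7-C5 and O8-C3, the two new bonds. 4% into the stretch of the path in which the bonds change, the electronic energy at B3LYP-D3(BJ)/def2-SVP in the gas phase stands at 7.4 kcal/mol above the complex of the two partners; C7-C5 is 2.90 Å long (bond order 0.04), O8-C3 is 2.46 Å long (0.09).

Where does the transition state lie? The transition state comes at 45% of the stretch of the path in which the bonds change. Judged by how far the bond changes have come, the transition state is early.

How high is the barrier? The calculation gives a 17.0 kcal/mol barrier in electronic energy above the complex of the two partners at B3LYP-D3(BJ)/def2-SVP in the gas phase. Beside it stands a 25.0 kcal/mol barrier in electronic energy above the complex of the two partners at ωB97M-V/def2-TZVP//B3LYP-D3(BJ)/def2-SVP in the gas phase. The path runs in one stage.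

I check C7-C5 and O8-C3 again. 73% into the stretch of the path in which the bonds change, the electronic energy at B3LYP-D3(BJ)/def2-SVP in the gas phase stands at 3.6 kcal/mol above the complex of the two partners; C7-C5 is 2.19 Å long (bond order 0.60), O8-C3 is 1.53 Å long (0.87).

The point at 73% of that stretch is not the path's end: its energy stands 27.8 kcal/mol above the minimum at the product end of the path. The step comes with a reaction energy of -24.2 kcal/mol in electronic energy between the minima at the two ends of the path at B3LYP-D3(BJ)/def2-SVP in the gas phase. A basis as small as def2-SVP describes oxidised sulfur poorly. B3LYP-D3(BJ)/def2-SVP puts this step's reaction energy too low: on the same geometries ωB97M-V/def2-TZVP gives -21.0 kcal/mol.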